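Which groups sit on the atoms that react? In `N#C[C:4]1(C#N)[CH2:1][N:5]1c1ccc(C2CCC2)cc1>>N#C[C-:4](C#N)[N+:5](c1ccc(C2CCC2)cc1)=[CH2:1]`, two cyano groups stand on C4, and C1 is a methylene carbon with its two hydrogens. N5 carries a phenyl ring, and that phenyl ring bears a cyclobutyl group para to the nitrogen.

How are these atoms joined in the reactant? The reactant holds a three-membered ring of one nitrogen and two carbons. Its corners are C4, C1 and N5, and each corner is tied to the other two by a single bond. C4 thus has four bonds and no hydrogen: two to its cyano groups, one to C1 and one to N5.

Which bond breaks? The product has no bond drawn between C4 and C1, so C4-C1 breaks. This is the one bond lost in the step, and no new bond forms between atoms that were apart. The ring opens, and the three atoms stand as a chain with the nitrogen in the middle.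

What becomes of the bond from the nitrogen to the methylene carbon? N5-C1 rises to a double bond. C1 keeps both hydrogens and stands as a methylene end on N5, bonded to no other heavy atom.

Where do the formal charges stand? The product is drawn with a formal positive charge on N5 and a formal negative charge on C4. Reactant and product are both neutral overall and contain the same atoms, so the step is a rearrangement of one molecule. C4 holds both cyano groups on either side of the arrow, and the phenyl ring and its cyclobutyl group appear unchanged on both sides.

No structure was relaxed in a solvent: each number there rests on single points at the gas-phase geometries and is set against the gas phase; energies are electronic, at B3LYP-D3(BJ)/def2-SVP, the barrier counted from the minimum at the reactant end of the path; 0.5 kcal/mol or less counts as about the same. The calculation gives the ring opening a barrier of 24.1 kcal/mol in the gas phase.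

Acetonitrile lowers the barrier by 1.9 kcal/mol in the conductor-like model and lowers it by 1.7 kcal/mol in SMD. Toluene lowers the barrier by 0.9 kcal/mol in the conductor-like model and lowers it by 1.2 kcal/mol in SMD. Of the two solvents in the conductor-like model, acetonitrile gives the lower barrier, by 1.0 kcal/mol.

The charges are IAO charges. The labelled atoms as drawn are C1, C4 and N5, the corners of the ring in the reactant: C4-C1 breaks and N5-C1 rises to a double bond. The labelled atoms bear 0.14 e less charge, whatever its sign, at the transition state than at the reactant end of the path. In every 100 steps computed alike whose labelled atoms bear over 0.10 e less charge, signs aside, at the transition state, acetonitrile in the conductor-like model lowers the barrier in 31, raises it in 33 and leaves it about the same in 36: this step belongs to the 31 with the lower barrier; in SMD acetonitrile lowers this step's barrier. B3LYP-D3(BJ)/def2-SVP puts this step's gas-phase barrier too low: on the same geometries ωB97M-V/def2-TZVP gives 32.1 kcal/mol.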